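`O=[C:3]1[CH2:6][C@H:9](c2ccco2)[CH2:2]1`

A carbonyl oxygen sits on C3 and a furan ring on C9 in the reactant of `O=[C:3]1[CH2:6][C@H:9](c2ccco2)[CH2:2]1>>O=[C:3]=[CH2:6].c1coc([CH:9]=[CH2:2])c1`. As drawn, from left to right, this step is a [2+2] cycloreversion of a cyclobutanone to a ketene and an alkene.

What does the four-membered ring hold? C3 is the carbonyl carbon, joined to the methylene carbons C2 and C6, each with two hydrogens. Both methylene carbons are joined to C9. This carbon bears one hydrogen and the furan ring, attached through the furan carbon next to the furan oxygen.

Which bonds of the ring are lost? They are the two that lie opposite each other: C6-C9 breaks and C2-C3 breaks. One ring becomes two molecules.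

What is new in each of them? C6-C3 rises to a double bond, and C3 now bears only the oxygen and C6. That molecule is the ketene `C=C=O`. C9-C2 rises to a double bond, and C2 is now a methylene end, with C9 bearing the furan ring and one hydrogen. That molecule is the alkene `C=Cc1ccco1`.

On geometries from B3LYP-D3(BJ)/def2-SVP throughout: electronic energies in the gas phase, with barriers from the reactant at its lowest located minimum. This step's barrier is 38.7 kcal/mol at B3LYP/def2-SVP and 37.8 kcal/mol at B3LYP-D3(BJ)/def2-SVP: it moves by -0.9 kcal/mol. Over 44 steps of the class, computed alike, that change has a median of -0.8 kcal/mol; its middle eight tenths run from -1.3 kcal/mol to -0.3 kcal/mol: this step lies inside that span. For a next step of this class computed alike, add the class's median to its barrier at B3LYP/def2-SVP and allow 0.5 kcal/mol either way for the barrier at B3LYP-D3(BJ)/def2-SVP: in the class itself that held for eight of ten or more of the steps. Left as it stands, this step's 38.7 kcal/mol at B3LYP/def2-SVP lies 0.9 kcal/mol from its barrier at B3LYP-D3(BJ)/def2-SVP; adding the median gives 37.9 kcal/mol and leaves 0.1 kcal/mol: within the allowance. This step is itself among the 44 steps counted.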